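The case starts from what the drawn structures carry on their reacting atoms. In `[CH2:4]=[N+:1](C)[N-:9]C(C)=O` the acetyl group sits on N9, which bears the formal negative charge, while N1 bears the formal positive charge and a methyl group and is double-bonded to the methylene end C4. In `[CH2:2]=[CH:3]COC` the methoxymethyl group sits on C3, and C2 is the unsubstituted methylene end of the double bond. As drawn, from left to right, this step is a 1,3-dipolar cycloaddition of an azomethine imine to an alkene. Two bonds form, C4-C2 and N9-C3, and both C4-N1 and C2-C3 drop to a single bond. The product `COC[C@@H]1CCN(C)N1C(C)=O` is a five-membered ring that holds both nitrogens, with the acetyl group on one of them and the methoxymethyl group on the neighbouring ring carbon.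

The exo saddle point of this step and the minima on both sides were optimised at B3LYP-D3(BJ)/def2-SVP in the gas phase, and every other level discussed here is a single point on those geometries. Two questions are open for this one saddle point. What barrier does each level assign to it, and what reaction energy does each level assign to the step? Unless something else is named, an energy here is an electronic energy at B3LYP-D3(BJ)/def2-SVP in the gas phase, and a barrier is counted from the separated molecules.

The shifts come before the barriers themselves. The first single point uses the same basis set as the geometry: in electronic energy in the gas phase, the change from B3LYP-D3(BJ)/def2-SVP to B3LYP/def2-SVP//B3LYP-D3(BJ)/def2-SVP raises the barrier, counted from the separated molecules, by 9.3 kcal/mol. Another basis set comes next: in electronic energy in the gas phase, the change from B3LYP-D3(BJ)/def2-SVP to B3LYP-D3(BJ)/def2-TZVP//B3LYP-D3(BJ)/def2-SVP raises the barrier, counted from the separated molecules, by 4.1 kcal/mol. A further pair of levels then covers both basis sets: in electronic energy in the gas phase, the change from B3LYP-D3(BJ)/def2-SVP to PBE0-D3(BJ)/def2-SVP//B3LYP-D3(BJ)/def2-SVP moves the barrier, counted from the separated molecules, by 0.7 kcal/mol, which counts as about the same. For the second member of that pair, in electronic energy in the gas phase, the change from B3LYP-D3(BJ)/def2-SVP to PBE0-D3(BJ)/def2-TZVP//B3LYP-D3(BJ)/def2-SVP raises the barrier, counted from the separated molecules, by 2.6 kcal/mol. The sixth level closes the series: in electronic energy in the gas phase, the change from B3LYP-D3(BJ)/def2-SVP to M06-2X/def2-TZVP//B3LYP-D3(BJ)/def2-SVP raises the barrier, counted from the separated molecules, by 6.2 kcal/mol.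

The barriers stand in the same order of levels. The reference in the calculation is a barrier of 5.4 kcal/mol in electronic energy above the separated molecules at B3LYP-D3(BJ)/def2-SVP in the gas phase. The first single point returns a barrier of 14.7 kcal/mol in electronic energy above the separated molecules at B3LYP/def2-SVP//B3LYP-D3(BJ)/def2-SVP in the gas phase. The next one yields a barrier of 9.5 kcal/mol in electronic energy above the separated molecules at B3LYP-D3(BJ)/def2-TZVP//B3LYP-D3(BJ)/def2-SVP in the gas phase. The pair that follows begins with a barrier of 4.6 kcal/mol in electronic energy above the separated molecules at PBE0-D3(BJ)/def2-SVP//B3LYP-D3(BJ)/def2-SVP in the gas phase. Its second member gives a barrier of 8.0 kcal/mol in electronic energy above the separated molecules at PBE0-D3(BJ)/def2-TZVP//B3LYP-D3(BJ)/def2-SVP in the gas phase. The series ends with a barrier of 11.6 kcal/mol in electronic energy above the separated molecules at M06-2X/def2-TZVP//B3LYP-D3(BJ)/def2-SVP in the gas phase.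

The second question concerns the two ends of the step, the separate reactants and the ring. The geometry's own level assigns a -52.7 kcal/mol reaction energy in electronic energy between the separate, relaxed molecules of the two sides at B3LYP-D3(BJ)/def2-SVP in the gas phase. The first single point assigns a -43.9 kcal/mol reaction energy in electronic energy between the separate, relaxed molecules of the two sides at B3LYP/def2-SVP//B3LYP-D3(BJ)/def2-SVP in the gas phase, and the next one a -43.4 kcal/mol reaction energy in electronic energy between the separate, relaxed molecules of the two sides at B3LYP-D3(BJ)/def2-TZVP//B3LYP-D3(BJ)/def2-SVP in the gas phase. The pair of levels that follows assigns a -61.6 kcal/mol reaction energy in electronic energy between the separate, relaxed molecules of the two sides at PBE0-D3(BJ)/def2-SVP//B3LYP-D3(BJ)/def2-SVP in the gas phase and a -53.9 kcal/mol reaction energy in electronic energy between the separate, relaxed molecules of the two sides at PBE0-D3(BJ)/def2-TZVP//B3LYP-D3(BJ)/def2-SVP in the gas phase. The sixth level assigns a -50.9 kcal/mol reaction energy in electronic energy between the separate, relaxed molecules of the two sides at M06-2X/def2-TZVP//B3LYP-D3(BJ)/def2-SVP in the gas phase.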